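`[CH:9]#[N+:8][S-:7].C[C:4]1=[CH:5]CCC1=O>>C[C@:4]12C(=O)CC[C@H:5]1[CH:9]=[N:8][S:7]2`

`FC(F)[C:9]#[N+:8][S-:7].C[C:4]1=[CH:5]CCC1=O>>C[C@:4]12C(=O)CC[C@H:5]1[C:9](C(F)F)=[N:8][S:7]2`

The pair shown is made of two reactions of a single class: from left to right as drawn, a 1,3-dipolar cycloaddition of a nitrile sulfide to an alkene each time.

The hydrogen member and the difluoromethyl member share their alkene partner on the left-hand side: a five-membered carbocycle with a ketone, in which C4 carries a methyl group and the ketone carbon and is joined to C5 by a double bond. The other left-hand molecule, in each case, is the nitrile sulfide, drawn as a chain of C9, N8 and S7, with a triple bond between C9 and N8, a positive formal charge on N8 and a negative one on S7. The right-hand side of each member is one bicyclic molecule with no formal charges. Two bonds are new there: C9-C5 forms and S7-C4 forms. They close a new five-membered ring of C4, S7, N8, C9 and C5, fused to the carbocycle along C4-C5. No pair of atoms is parted: C5-C4 drops to a single bond, and C9-N8, triple on the left, is a double bond on the right. The one group that is changed is on C9: the hydrogen member has a hydrogen atom there, the difluoromethyl member a difluoromethyl group. On both sides it sits directly on C9, an atom whose bonds change.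

Both reaction energies are defined alike: the difference between the separate, relaxed molecules of the two sides, with the left-hand side subtracted; the reaction energies compared are electronic ones, from the single level B3LYP-D3(BJ)/def2-SVP; lower means further towards the negative; at 1.0 kcal/mol or less apart, two reaction energies are too close to call; in the solvent model no structure is relaxed again: reactants and products stand as optimised in the gas phase.

In the gas phase the reaction energy of the hydrogen member is -40.9 kcal/mol and that of the difluoromethyl member -48.3 kcal/mol; the two differ by 7.4 kcal/mol, with the difluoromethyl member the lower.

For the reaction energy in a conductor-like polarizable continuum model of toluene the calculation returns -39.4 kcal/mol for the hydrogen member and -47.3 kcal/mol for the difluoromethyl member: a difference of 7.9 kcal/mol, and the difluoromethyl member lies lower.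

The difluoromethyl member's reaction energy less the hydrogen member's equals the energy of an exchange on paper, in which the difluoromethyl member's reaction runs forwards and the hydrogen member's backwards.

The step from the gas phase to the conductor-like model of toluene changes the reaction energy of the hydrogen member by +1.5 kcal/mol and that of the difluoromethyl member by +1.0 kcal/mol; the difference reads -7.4 kcal/mol in the gas phase and -7.9 kcal/mol in the conductor-like model of toluene and so changes by 0.5 kcal/mol.

From 621 reactions of this class 1,131 pairs were formed and counted: a pair's difference changes by a median of 0.4 kcal/mol, against 1.4 kcal/mol for a reaction energy alone, both as sizes; in eight pairs out of ten the change is 0.8 kcal/mol or less; a lower member is named in the gas phase in 879 pairs; in the conductor-like model of toluene that member stays lower in 854, gives way in 1, and the call is too close in 24; that count includes this pair.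

Given a further pair from this class, the difference in the gas phase serves as the estimate in the conductor-like model of toluene, to within 0.8 kcal/mol eight times out of ten; in 854 of the 879 ranked pairs the lower member stays the same; for a single reaction energy the median shift is 1.4 kcal/mol, two times the difference's 0.4 kcal/mol or more; the 0.8 kcal/mol reflects how the differences scatter, not how accurate the continuum model is.

The rule, applied to this pair, misses by 0.5 kcal/mol, within the 0.8 kcal/mol allowed; the ranking is the same both times: the difluoromethyl member lies lower in the gas phase and in the conductor-like model of toluene.

How often such an estimate holds was counted on some computed cases of the class; for further cases it may hold less often.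

On the same geometries the more reliable ωB97M-V/def2-TZVP gives gas-phase reaction energies of -47.4 kcal/mol for the hydrogen member and -56.2 kcal/mol for the difluoromethyl member.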